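I start from the drawing: `O=[C:8]=[C:2](Cl)Cl.CC(C)(C(=O)C(F)(F)F)[C:3]#[CH:5]>>CC(C)(C(=O)C(F)(F)F)[C:3]1=[CH:5][C:8](=O)[C:2]1(Cl)Cl`. In the first molecule, C2 carries two chlorine atoms and a double bond to C8. C8 carries the oxygen, also by a double bond. In the second molecule, C3 and C5 share a triple bond. C5 carries one hydrogen. C3 carries a carbon with two methyl groups, and that carbon also bears a carbonyl group with a trifluoromethyl group on it.

Now the product. Two bonds form: C2-C3 and C8-C5. C2-C8 drops to a single bond. C5-C3 is triple on the left of the arrow and double on the right. The product holds a four-membered ring, with the two chlorine atoms on one ring carbon and the oxygen on its neighbour. The carbonyl group with its trifluoromethyl group stays as drawn.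

The step drawn here, read from left to right, is a [2+2] cycloaddition of a ketene with an alkyne to a cyclobutenone.

I have three questions. How high is the saddle point? From which starting point do I count it? What do other levels give on the same geometries?

I need an energy now. Here the level is ωB97M-V/def2-TZVP//B3LYP-D3(BJ)/def2-SVP in the gas phase, energies are told in electronic energy and a barrier is measured from the separated molecules, save where something else is named. For this step the calculation gives a barrier of 15.0 kcal/mol above the separated molecules, in electronic energy at ωB97M-V/def2-TZVP//B3LYP-D3(BJ)/def2-SVP in the gas phase.

I commit to that number and turn to the start of the count. The two molecules also form a complex, a minimum at the reactant end of the path. Counting from that minimum, I get a barrier of 19.6 kcal/mol above the complex of the two partners, in electronic energy at ωB97M-V/def2-TZVP//B3LYP-D3(BJ)/def2-SVP in the gas phase. I check the gap between the two starting points at the level of the geometries. Counted from the complex of the two partners the barrier in electronic energy at B3LYP-D3(BJ)/def2-SVP in the gas phase is 7.6 kcal/mol higher than counted from the separated molecules. Keep basis-set superposition in mind: with a double-zeta basis, partners that sit close use each other's basis functions, so the complex and the saddle point both come out a few kcal/mol too low relative to the separated molecules.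

Next I hold the geometries fixed and swap the method. What does each level say? The barrier in electronic energy above the separated molecules in the gas phase, always with the saddle point and the minima on both sides as optimised at B3LYP-D3(BJ)/def2-SVP, comes to 8.2 kcal/mol at B3LYP-D3(BJ)/def2-SVP, 15.1 kcal/mol at M06-2X/def2-TZVP, 6.0 kcal/mol at PBE0-D3(BJ)/def2-SVP and 15.0 kcal/mol at ωB97M-V/def2-TZVP. I write the shifts down one at a time. With B3LYP-D3(BJ)/def2-SVP as the reference, M06-2X/def2-TZVP//B3LYP-D3(BJ)/def2-SVP gives a barrier, counted from the separated molecules, that is 6.9 kcal/mol higher, in electronic energy in the gas phase. Next, with B3LYP-D3(BJ)/def2-SVP as the reference, PBE0-D3(BJ)/def2-SVP//B3LYP-D3(BJ)/def2-SVP gives a barrier, counted from the separated molecules, that is 2.2 kcal/mol lower, in electronic energy in the gas phase.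

That leaves one question: where does the step lead? The step has a reaction energy of -53.3 kcal/mol between the minima at the two ends of the path, in electronic energy at B3LYP-D3(BJ)/def2-SVP in the gas phase. The path shows a reaction energy of -51.9 kcal/mol between the minima at the two ends of the path, in electronic energy at ωB97M-V/def2-TZVP//B3LYP-D3(BJ)/def2-SVP in the gas phase.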